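I start with the drawing. The hydrogen member is drawn as `C[N+:5](=[CH2:8])[CH2-:2].CO[CH:4]=[CH2:6]>>CO[C@H:4]1[CH2:2][N:5](C)[CH2:8][CH2:6]1`. In this member C8 and C2 are both methylene ends of the dipole, and N5 between them carries a methyl group. On the alkene, C4 carries the methoxy group and C6 is a bare methylene end. Two bonds must form: C8-C6 and C2-C4. They close a five-membered ring that holds N5. The vinyl member is drawn as `C=C/[CH:8]=[N+:5](\C)[CH2-:2].CO[CH:4]=[CH2:6]>>C=C[C@@H:8]1[N:5](C)[CH2:2][C@H:4](OC)[CH2:6]1`. One hydrogen on C8 is replaced by a vinyl group. Nothing else differs. I note the place: C8 gains a bond, and the new group sits right on it.

I turn to the blind forecast. The forecaster reasoned that the vinyl group extends the conjugation of the ylide. The forecaster reasoned that this should lower the empty orbital of the dipole and make C8 a better acceptor for the incoming C6. The forecaster argued that the alkene is the donor here, and that this matching should help. It expected the stabilization of the free ylide to take back part of the gain. The forecaster concluded that the vinyl member would have the lower barrier by a gap trimmed in that way.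

Here the level is ωB97M-V/def2-TZVP//B3LYP-D3(BJ)/def2-SVP in the gas phase, energies are told in electronic energy and a barrier is measured from the separated molecules, save where something else is named. On the direction of the effect, the blind forecast that the vinyl member would have the lower barrier does not hold: the barrier in electronic energy above the separated molecules at ωB97M-V/def2-TZVP//B3LYP-D3(BJ)/def2-SVP in the gas phase for the vinyl member, 3.9 kcal/mol, is higher than that for the hydrogen member, 2.8 kcal/mol. The blind forecast of 2.0 kcal/mol for the gap by which the vinyl member would lie below the other, both barriers taken in electronic energy above the separated molecules at ωB97M-V/def2-TZVP//B3LYP-D3(BJ)/def2-SVP in the gas phase, came out 3.1 kcal/mol too large. Taken from one member to the other, the barrier in electronic energy above the separated molecules at ωB97M-V/def2-TZVP//B3LYP-D3(BJ)/def2-SVP in the gas phase of the vinyl member lies 1.1 kcal/mol above that of the hydrogen member.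

I go to the transition states now. The changed atom is C8. I ask about C8-C6 now. The bond orders are of Wiberg's kind, in the IAO basis, at B3LYP-D3(BJ)/def2-SVP. The two members are about the same in the C8-C6 distance and the share of its change in bond order that C8-C6 has made, all at the transition state.

Then I cross to C2-C4, the bond at the other end of the dipole. At that bond, C2-C4 at the transition state of the hydrogen member, 2.49 Å, is longer than that bond at the transition state of the vinyl member, 2.33 Å. In bond order, the share of its change in bond order that C2-C4 has made at the transition state of the vinyl member, 31%, is larger than that at the transition state of the hydrogen member, 24%.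

Now each member by itself. In the hydrogen member, C2-C4 at the transition state of the hydrogen member, 2.49 Å, is longer than C8-C6, 2.42 Å. C8-C6 and C2-C4 are about equally far along at the transition state of the hydrogen member. In the vinyl member, C8-C6 at the transition state of the vinyl member, 2.43 Å, is longer than C2-C4, 2.33 Å. For the position on the path, the transition state is early in both members.

Where does the step end? The reaction energy in electronic energy between the separate, relaxed molecules of the two sides at ωB97M-V/def2-TZVP//B3LYP-D3(BJ)/def2-SVP in the gas phase for the hydrogen member, -70.2 kcal/mol, is lower than that for the vinyl member, -65.8 kcal/mol. I check the barriers once again, and the barrier in electronic energy above the separated molecules at B3LYP-D3(BJ)/def2-SVP in the gas phase for the vinyl member, 1.7 kcal/mol, is higher than that for the hydrogen member, -0.8 kcal/mol.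

Does the C2-C4 distance at the transition state go along with the barrier in this pair?

In this pair the lower barrier in electronic energy above the separated molecules at ωB97M-V/def2-TZVP//B3LYP-D3(BJ)/def2-SVP in the gas phase goes with the longer C2-C4 distance at the transition state.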